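`C[C:3](=[CH2:8])[CH:4]1O[C:2]1(C)[CH3:1]`

Student: Which bonds change in this step, and what does its barrier tell me about a further step of the same kind?

Tutor: Begin with the ring of six reacting atoms at the saddle point, H1, C1, C2, C4, C3 and C8, in the reaction `C[C:3](=[CH2:8])[CH:4]1O[C:2]1(C)[CH3:1]>>C[C:3]([CH3:8])=[CH:4]O[C:2](C)=[CH2:1]`. The steps of one class all share one pattern of changing bonds between the same elements; in this step a carbon-hydrogen bond forms, a carbon-carbon bond breaks, a carbon-hydrogen bond breaks, two carbon-carbon single bonds become double bonds and a carbon-carbon double bond becomes a single bond; the members are steps that start from one molecule, taken from two public data sets and computed anew. In the steps of one class the same bonds change and the same ones share an atom; the members have at most 10 non-hydrogen atoms.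

Now take the drawing slowly. The reactant is an epoxide, with a ring of three atoms: C2, C4 and an oxygen. C2 carries two methyl groups, and the carbon of one of them is C1, which holds H1 among its three hydrogens. C4 carries one hydrogen and an isopropenyl group, in which C3 bears a methyl group and is joined by a double bond to the methylene end C8.

Begin the changes at the hydrogen: the C1-H1 bond breaks and the C8-H1 bond forms. In the epoxide ring, the C2-C4 bond breaks. C2-C1 rises to a double bond, C3-C4 rises to a double bond, and C8-C3 drops to a single bond.

What is new in the product is an open chain with the epoxide ring gone: the oxygen links two carbon-carbon double bonds, C1 is now a methylene end, and C8 is now a methyl group, the second on C3.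

In this class one molecule passes through the saddle point; its barriers here are measured from the minimum at the reactant end of the path, at B3LYP-D3(BJ)/def2-SVP, on that level's own geometries and harmonic frequencies, the gas ideal at 1 atm, 298.15 K. A Gibbs free energy of activation adds to the electronic barrier the changes in zero-point energy, thermal enthalpy and, times minus the temperature, entropy. In electronic energy the barrier is 58.5 kcal/mol, in free energy 56.1 kcal/mol: this step's correction comes to -2.4 kcal/mol. 41 steps counted for the class: a median correction of -3.9 kcal/mol, four in five between -5.4 kcal/mol and -2.7 kcal/mol; this step's correction lies over that range. The rule to carry over: electronic barrier less 3.9 kcal/mol gives the barrier in free energy, within 1.5 kcal/mol for at least four in five counted steps. Applied here the rule yields 54.6 kcal/mol, the calculation 56.1 kcal/mol; that leaves 1.5 kcal/mol, which is inside the margin; the margin is the greater distance from the median to an end of the range, so a step past the end nearer the median may still fall inside it.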